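Student: If the ethoxy group on the alkyne is replaced by a methoxycarbonyloxy group, what happens to the ring closure with the diazo compound?

Tutor: The single change is the group on the methylene carbon of the alkyne: methoxycarbonyloxy in one member, ethoxy in the other. The diazo compound `CN(C)C(=O)C=[N+]=[N-]` is the same in both reactions. Its partner is `C#CCOC(=O)OC` in the methoxycarbonyloxy member and `C#CCOCC` in the ethoxy member. Here is the first of the two reactions with labels on its reacting atoms: `CN(C)C(=O)[CH:2]=[N+:9]=[N-:8].COC(=O)OC[C:6]#[CH:1]>>COC(=O)OC[C:6]1=[CH:1][C@@H:2](C(=O)N(C)C)[N:9]=[N:8]1`. Two bonds form, C2-C1 and N8-C6, and a ring of five atoms closes. C2 carries the dimethylamide group, and N8 is the terminal nitrogen of the diazo unit. C6-C1 is a triple bond in the alkyne and a double bond in the product, and C2-N9 goes from a double bond to a single bond. The methylene carbon stands on C6 and gains no bond of its own. The varied group is joined to that methylene carbon through an oxygen atom, one atom away from C6, and the two members differ beyond that oxygen. So the change sits off the reacting atoms, next to an atom that does not react. How high is the barrier in each member? What do the two new bonds look like at each transition state? And where does each step end?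

Begin with the barriers. What follows is electronic energy at ωB97M-V/def2-TZVP on geometries from B3LYP-D3(BJ)/def2-SVP in the gas phase, with each barrier counted from the separated molecules, wherever nothing else is named. From the ethoxy member to the methoxycarbonyloxy member the barrier in electronic energy above the separated molecules at ωB97M-V/def2-TZVP//B3LYP-D3(BJ)/def2-SVP in the gas phase goes down by 2.9 kcal/mol, from 20.0 kcal/mol to 17.1 kcal/mol.

Now the transition states, where each member has its reacting atoms in a ring of five atoms, s-trans at the carbonyl group on C2. Charges are IAO charges and bond orders are Wiberg bond orders in the IAO basis, at B3LYP-D3(BJ)/def2-SVP. On the position along the path, the transition state is early in both members. Of the two new bonds, N8-C6 ends on C6, the atom next to the methylene carbon that bears the varied group. Then comes C2-C1, at the other end of the alkyne. How far has each bond come in the two members, and what charges sit on the atoms they join? Side by side, the two members are about the same in the share of its change in bond order that C2-C1 has made, the share of its change in bond order that N8-C6 has made, the charge on C2, the charge on N8 and the charge on C6, all at the transition state. The transition states also show C1 with a charge of -0.22 e at the transition state of the methoxycarbonyloxy member, beside C1 with a charge of -0.24 e at the transition state of the ethoxy member.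

Now the end of the step. The reaction energy in electronic energy between the separate, relaxed molecules of the two sides at ωB97M-V/def2-TZVP//B3LYP-D3(BJ)/def2-SVP in the gas phase for the ethoxy member, -52.0 kcal/mol, and that for the methoxycarbonyloxy member, -52.9 kcal/mol, are about the same.

One more pair of barriers can stand beside the first pair. The barrier in electronic energy above the separated molecules at B3LYP-D3(BJ)/def2-SVP in the gas phase for the methoxycarbonyloxy member, 11.9 kcal/mol, is lower than that for the ethoxy member, 15.0 kcal/mol.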